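In the reactant `Fc1cc(F)cc([C@@H:9]2[CH:7]=[CH:1][CH2:6]O2)c1`, C9 carries a difluorophenyl group, the ring oxygen, C7 and the hydrogen H9, while C6 carries the same ring oxygen, C1, the hydrogen H6 and one further hydrogen. The reaction as drawn is `Fc1cc(F)cc([C@H:9]2O[CH2:6][CH:1]=[CH:7]2)c1>>Fc1cc(F)cc(-[c:9]2o[cH:6][cH:1][cH:7]2)c1.[H][H]`. The step drawn here, read from left to right, is a loss of dihydrogen from a five-membered ring (a 1,4-elimination across the ring). The reactant is a dihydrofuran, and its one ring double bond joins C1 and C7. Both fluorine atoms of the difluorophenyl group stand meta to the ring carbon bonded to C9. As drawn, C9 is a stereocentre and C6 is a methylene carbon. The products are the furan `Fc1cc(F)cc(-[c:9]2[cH:7][cH:1][cH:6]o2)c1` and dihydrogen `[H][H]`. The new bond is H9-H6, which joins the two hydrogens lost from the ring. H9-C9 breaks, and C6-H6 breaks. In the drawn furan, C9-C7 rises to a double bond, C1-C6 rises to a double bond, and C7-C1 drops to a single bond. The stereocentre at C9 is gone in the furan, where C9 carries no hydrogen and C6 carries one. The geometries come from B3LYP-D3(BJ)/def2-SVP and stay the same at both levels; by reaction energy is meant the difference between the separate, relaxed molecules of the two sides; all energies are electronic energies in the gas phase. At B3LYP/def2-SVP this step's reaction energy is 5.4 kcal/mol; at B3LYP-D3(BJ)/def2-SVP it is 7.5 kcal/mol; the shift is +2.1 kcal/mol. Within the class, over 210 counted steps, the shift has a median of +1.7 kcal/mol, eight of ten from +1.4 kcal/mol to +2.1 kcal/mol; among those counted, this step lies at the upper end of that span. As to a further step of the class, its reaction energy at B3LYP/def2-SVP plus 1.7 kcal/mol stands for the one at B3LYP-D3(BJ)/def2-SVP; the margin is 0.4 kcal/mol, that span's farthest reach from its median; the margin tells how well the one level can stand in for the other in this class, not how accurate either is. Worked on this step, 5.4 kcal/mol plus 1.7 kcal/mol makes 7.1 kcal/mol, against 7.5 kcal/mol at B3LYP-D3(BJ)/def2-SVP, a gap of 0.4 kcal/mol, inside the margin.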